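`C[B:4](C)[CH2:2]/[CH:3]=[CH:6]/c1ccncc1`

Two methyl groups and the methylene carbon C2 sit on the boron atom B4, and a pyridine ring sits on the alkene carbon C6, in the step drawn as `C[B:4](C)[CH2:2]/[CH:3]=[CH:6]/c1ccncc1>>C[B:4](C)[C@H:6](c1ccncc1)[CH:3]=[CH2:2]`. As drawn, from left to right, this step is a 1,3-borotropic shift of an allylboron compound. The reactant is a neutral molecule with no formal charge on any atom. B4 carries three carbon substituents and no fourth group, so the boron atom is three-coordinate as drawn. C2 bears two hydrogens and links B4 to C3. C3 bears one hydrogen and is joined by a double bond to C6, which bears one hydrogen and the ring. The double bond is drawn trans, with C2 and the ring on opposite sides of it. The ring has six atoms, one of them nitrogen, and it is attached through the carbon opposite that nitrogen. That nitrogen carries no bond to boron in either structure. The two methyl groups remain on B4 and the ring remains on C6, and none of their bonds changes. B4-C6 forms and B4-C2 breaks in the same step, so boron passes to the opposite end of the three-carbon unit. C2-C3 rises to a double bond, and C3-C6 drops to a single bond. The product `[CH2:2]=[CH:3][C@H:6]([B:4](C)C)c1ccncc1` has a terminal vinyl group made of C2 and C3. C6 now bears B4, the ring, one hydrogen and C3, which makes it a stereocentre, drawn with one configuration, and B4 is again three-coordinate. Both barriers are electronic energies in the gas phase, counted from the reactant at its lowest located minimum, on geometries from B3LYP-D3(BJ)/def2-SVP. Between M06-2X/def2-TZVP and ωB97M-V/def2-TZVP this step's barrier moves by +1.4 kcal/mol: from 11.6 kcal/mol to 13.0 kcal/mol. That move has a median of +1.6 kcal/mol in its class (87 steps computed alike) and runs from +1.2 kcal/mol to +1.8 kcal/mol in eight of ten: this step lies inside that span. For a next step of this class computed alike: add the class's median to the barrier at M06-2X/def2-TZVP and allow for 0.4 kcal/mol: in eight of ten or more of these steps the sum lay that near the barrier at ωB97M-V/def2-TZVP. This step's own sum, 13.2 kcal/mol, misses its barrier at ωB97M-V/def2-TZVP by 0.2 kcal/mol: within the allowance; with nothing added the two barriers lie 1.4 kcal/mol apart; this step is itself among the 87 steps counted.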